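`C/[C:3]([O:6]N)=[C:5](\C)[CH:9]=O`

A: Four atoms make up the ring in which the bonds change at the saddle point: C3, C5, C9 and O6. The reactant is `C/[C:3]([O:6]N)=[C:5](\C)[CH:9]=O`. C3 carries the oxygen O6 of the aminooxy group, C5 carries the formyl carbon C9, and C3 and C5 are joined by the double bond.

B: And what leaves?

A: Read the whole step as `C/[C:3]([O:6]N)=[C:5](\C)[CH:9]=O>>C[C:3]#[C:5]C.N[O:6][CH:9]=O`. C9-O6 forms. C5-C9 breaks, and C3-O6 breaks. The formyl group is handed to the oxygen, which gives `NOC=O`.

B: That leaves C3 and C5 with one methyl group each.

A: Yes. In the drawn structures the double bond C3-C5 becomes the triple bond of `CC#CC`. One molecule goes in, two molecules come out.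

B: Where were the geometries found?

A: The saddle point and the minima on both sides were optimised at B3LYP-D3(BJ)/def2-SVP. The other levels are single points on those structures.

B: Then the open questions are plain. How high is the barrier at the level of the optimisation? What does it become once the dispersion term is left out? What does the third level, with another basis set, give?

A: A convention before any number: energies are given in electronic energy at B3LYP-D3(BJ)/def2-SVP in the gas phase, unless something else is named, and a barrier is counted from the minimum at the reactant end of the path.

B: Start with the geometry's own level.

A: There the calculation finds a 72.8 kcal/mol barrier in electronic energy above the minimum at the reactant end of the path at B3LYP-D3(BJ)/def2-SVP in the gas phase. For the two fragments against the reactant it has a reaction energy of 27.2 kcal/mol in electronic energy between the minima at the two ends of the path at B3LYP-D3(BJ)/def2-SVP in the gas phase.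

B: Now without the dispersion term.

A: That single point yields a 72.3 kcal/mol barrier in electronic energy above the minimum at the reactant end of the path at B3LYP/def2-SVP//B3LYP-D3(BJ)/def2-SVP in the gas phase. The companion value is a reaction energy of 26.0 kcal/mol in electronic energy between the minima at the two ends of the path at B3LYP/def2-SVP//B3LYP-D3(BJ)/def2-SVP in the gas phase.

B: How much does the term itself do to the barrier?

A: As for its share, at B3LYP-D3(BJ)/def2-SVP, in electronic energy, the D3(BJ) dispersion term moves the barrier, counted from the minimum at the reactant end of the path, by 0.5 kcal/mol, which counts as about the same.

B: And the third level?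

A: On the same structures comes a 75.0 kcal/mol barrier in electronic energy above the minimum at the reactant end of the path at M06-2X/def2-TZVP//B3LYP-D3(BJ)/def2-SVP in the gas phase. Between the end points this level has a reaction energy of 21.6 kcal/mol in electronic energy between the minima at the two ends of the path at M06-2X/def2-TZVP//B3LYP-D3(BJ)/def2-SVP in the gas phase.

B: Which way does the barrier differ from the starting level, and by how much?

A: Set against B3LYP-D3(BJ)/def2-SVP, M06-2X/def2-TZVP//B3LYP-D3(BJ)/def2-SVP raises the barrier, counted from the minimum at the reactant end of the path, by 2.2 kcal/mol, both in electronic energy in the gas phase.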